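What do the two calculations give for the barrier of this step, and what should I allow for on a next step of its kind? Take the drawing, `C[C:5](C(O)O[CH:1]=[O:9])([OH:7])[CH3:4]>>C[C:5](C(O)O[CH:1]([OH:9])[CH3:4])=[O:7]`, where C5 is a tertiary alcohol carbon: it bears the hydroxyl oxygen O7 with its hydrogen H7, the methyl carbon C4, a further methyl group and a neighbouring carbon with a hydroxyl group of its own. A class here gathers steps in which the same bonds change; in this step a carbon-carbon bond forms, a hydrogen-oxygen bond forms, a carbon-carbon bond breaks, a hydrogen-oxygen bond breaks, a carbon-oxygen single bond becomes a double bond and a carbon-oxygen double bond becomes a single bond; its fellow members are steps that start from one molecule, from two public data sets, recomputed here. Of a structure only the changing bonds, and which of them have an atom in common, decide on membership; 10 non-hydrogen atoms is the largest member's size. The reactant is a formate ester. The neighbouring carbon of C5 also carries the ester oxygen, and this oxygen leads to C1, the formyl carbon, which holds one hydrogen and the double-bonded oxygen O9. The methyl carbon C4 leaves C5 and lands on C1: C4-C5 breaks and C1-C4 forms. The hydrogen H7 passes from O7 to O9: O7-H7 breaks and O9-H7 forms. C5-O7 rises to a double bond and C1-O9 drops to a single bond, all in the same step. At the saddle point the reacting atoms form a ring of six atoms. New in the product are a ketone at C5 and, at C1, a methyl group and a hydroxyl group. Gas phase, electronic energies, barriers from the minimum at the reactant end of the path; the geometries come from B3LYP-D3(BJ)/def2-SVP. This step's barrier reads 72.5 kcal/mol at B3LYP/def2-SVP and 71.2 kcal/mol at B3LYP-D3(BJ)/def2-SVP, a move by -1.3 kcal/mol. Over 178 steps of the class, computed alike, that change has a median of -0.9 kcal/mol; its middle eight tenths run from -1.9 kcal/mol to 0.0 kcal/mol: this step lies inside that span. A median move of -0.9 kcal/mol is less than the scatter around it: the allowance counts for more than the median; for a next step of this class computed alike, add the class's median to its barrier at B3LYP/def2-SVP and allow 1.0 kcal/mol either way for the barrier at B3LYP-D3(BJ)/def2-SVP: it held in eight of ten or more of these steps. If nothing is added, this step's barrier at B3LYP/def2-SVP is 1.3 kcal/mol off the one at B3LYP-D3(BJ)/def2-SVP; the class's median added gives a sum of 71.6 kcal/mol, 0.4 kcal/mol away: within the allowance. This step is itself among the 178 steps counted.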